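`CC[C:7]#[N+:2][CH2-:6].C=CC[CH:9]=[CH2:4]`

On the ylide `CC[C:7]#[N+:2][CH2-:6]` an ethyl group sits on C7, next to N2, and C6 is a methylene end. The alkene partner carries one group on C9 and none on C4. In `C=CC[CH:9]=[CH2:4]` that group is allyl, with a methylene between C9 and a second double bond outside the drawn change; in `C1CC1[CH:9]=[CH2:4]` it is a cyclopropyl ring bonded directly to C9. The allyl reaction as drawn is `CC[C:7]#[N+:2][CH2-:6].C=CC[CH:9]=[CH2:4]>>C=CC[C@@H:9]1[C:7](CC)=[N:2][CH2:6][CH2:4]1`. Two bonds form, C7-C9 and C6-C4. The product `C=CC[C@H:9]1[CH2:4][CH2:6][N:2]=[C:7]1CC` is a five-membered cyclic imine, and `CC[C:7]1=[N:2][CH2:6][CH2:4][C@H:9]1C1CC1` is its cyclopropyl counterpart. The one change between the reactions therefore stands on C9, an atom that gains a bond.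

From the structures the forecaster reasoned that the methylene would insulate the allyl double bond, leaving a plain alkyl group toward the reacting alkene. The forecaster reasoned that the cyclopropyl ring would conjugate with the reacting double bond and would stabilise the character developing at C9. The forecaster judged that this stabilisation would outweigh the ground-state conjugation lost as C9 pyramidalizes. The forecaster expected the cyclopropyl member to have the lower barrier, and it guessed a size for the gap.

Here the level is ωB97M-V/def2-TZVP//B3LYP-D3(BJ)/def2-SVP in the gas phase, energies are told in electronic energy and a barrier is measured from the separated molecules, save where something else is named. On the direction of the effect, the blind forecast that the cyclopropyl member would have the lower barrier does not hold: the barrier in electronic energy above the separated molecules at ωB97M-V/def2-TZVP//B3LYP-D3(BJ)/def2-SVP in the gas phase for the cyclopropyl member, 6.7 kcal/mol, is higher than that for the allyl member, 5.5 kcal/mol. The blind forecast of 1.2 kcal/mol for the gap by which the cyclopropyl member would lie below the other, both barriers taken in electronic energy above the separated molecules at ωB97M-V/def2-TZVP//B3LYP-D3(BJ)/def2-SVP in the gas phase, came out 2.4 kcal/mol too large. Put as one comparison, the barrier in electronic energy above the separated molecules at ωB97M-V/def2-TZVP//B3LYP-D3(BJ)/def2-SVP in the gas phase of the allyl member lies 1.2 kcal/mol below that of the cyclopropyl member.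

At each transition state the inquiry starts at C7-C9, the bond to the carbon bearing the varied group, and passes to C6-C4. C6-C4 at the transition state of the cyclopropyl member, 2.49 Å, is longer than C7-C9, 2.43 Å, and C6-C4 at the transition state of the allyl member, 2.49 Å, is longer than C7-C9, 2.44 Å. Bond orders are Wiberg bond orders in the IAO basis, at B3LYP-D3(BJ)/def2-SVP. On that measure of progress, C6-C4 and C7-C9 are about equally far along at the transition state of the cyclopropyl member, and C6-C4 and C7-C9 are about equally far along at the transition state of the allyl member. Across the pair, the two members are about the same in the C7-C9 distance, the C6-C4 distance, the mean share of their change in bond order that the two forming bonds have made and the synchronicity, all at the transition state. As for the position on the path, the transition state is early in both members. Both steps end in their cyclic imines, where the reaction energy in electronic energy between the separate, relaxed molecules of the two sides at ωB97M-V/def2-TZVP//B3LYP-D3(BJ)/def2-SVP in the gas phase for the cyclopropyl member, -77.7 kcal/mol, is higher than that for the allyl member, -78.8 kcal/mol. A second reading of the two barriers closes the comparison: the barrier in electronic energy above the separated molecules at B3LYP-D3(BJ)/def2-SVP in the gas phase for the cyclopropyl member, 4.1 kcal/mol, is higher than that for the allyl member, 2.5 kcal/mol.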